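How high is the barrier of the step below, and what does each number quoted for that barrier stand for?

The step is `N#Cc1ccc([C@@:2]23[CH:11]=[CH:3][C@@H:4]([CH:6]=[CH:9]2)[CH2:1][CH2:5]3)cc1>>N#Cc1ccc(-[c:2]2[cH:11][cH:3][cH:4][cH:6][cH:9]2)cc1.[CH2:1]=[CH2:5]`. C2 carries the cyanophenyl group and C4 carries a hydrogen atom. These two bridgeheads are joined by three bridges: one through C11 and C3, one through C9 and C6, and a saturated one through C5 and C1. C2-C5 and C4-C1 break, and C1-C5 rises to a double bond, which gives `C=C`. The ring through C2, C11, C3, C4, C6 and C9 ends as a benzene ring in `N#Cc1ccc(-[c:2]2[cH:11][cH:3][cH:4][cH:6][cH:9]2)cc1`, with the cyanophenyl group on C2.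

The step drawn here, read from left to right, is a retro-Diels-Alder loss of an alkene from a bicyclooctadiene to an arene.

From these structures the forecaster reasoned that the sigma bonds would have to be well broken before the new ring felt its aromatic stabilisation. The forecaster expected the step to run downhill overall. It reasoned that aromatization would outweigh the two sigma bonds given up.

For the height itself, what follows is electronic energy at ωB97M-V/def2-TZVP on geometries from B3LYP-D3(BJ)/def2-SVP in the gas phase wherever nothing else is named, with each barrier counted from the reactant at its lowest located minimum. The calculation gives a 34.0 kcal/mol barrier in electronic energy above the reactant at its lowest located minimum at ωB97M-V/def2-TZVP//B3LYP-D3(BJ)/def2-SVP in the gas phase. The blind forecast of 40.0 kcal/mol for the barrier in electronic energy above the reactant at its lowest located minimum at ωB97M-V/def2-TZVP//B3LYP-D3(BJ)/def2-SVP in the gas phase came out 6.0 kcal/mol too high.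

Now the kind of energy. Zero-point vibration comes first, and the step then shows a 31.5 kcal/mol barrier in electronic energy with zero-point energy above the reactant at its lowest located minimum at ωB97M-V/def2-TZVP//B3LYP-D3(BJ)/def2-SVP in the gas phase. The enthalpy of activation is the difference in enthalpy between the saddle point and the reactant, which adds zero-point and thermal vibrational energy to the electronic energy. For this step that quantity appears as a 31.8 kcal/mol barrier in enthalpy above the reactant at its lowest located minimum at ωB97M-V/def2-TZVP//B3LYP-D3(BJ)/def2-SVP in the gas phase. Free energy is the next kind, with a 31.0 kcal/mol barrier in free energy (harmonic, 1 atm) above the reactant at its lowest located minimum at ωB97M-V/def2-TZVP//B3LYP-D3(BJ)/def2-SVP in the gas phase. For comparison, going from electronic energy to free energy (harmonic, 1 atm) at B3LYP-D3(BJ)/def2-SVP in the gas phase lowers the barrier, counted from the reactant at its lowest located minimum, by 2.9 kcal/mol. Treating the low modes differently yields a 31.1 kcal/mol barrier in free energy (low modes after Grimme, 1 atm) above the reactant at its lowest located minimum at ωB97M-V/def2-TZVP//B3LYP-D3(BJ)/def2-SVP in the gas phase. The standard state is the last choice, and it brings a 31.0 kcal/mol barrier in free energy (harmonic, 1 M) above the reactant at its lowest located minimum at ωB97M-V/def2-TZVP//B3LYP-D3(BJ)/def2-SVP in the gas phase and, with the low modes so treated, a 31.1 kcal/mol barrier in free energy (low modes after Grimme, 1 M) above the reactant at its lowest located minimum at ωB97M-V/def2-TZVP//B3LYP-D3(BJ)/def2-SVP in the gas phase.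

The level of theory comes next. On the geometries optimised at B3LYP-D3(BJ)/def2-SVP, the saddle point's and those of the minima on both sides, the barrier in electronic energy above the reactant at its lowest located minimum in the gas phase comes to 26.4 kcal/mol at B3LYP-D3(BJ)/def2-SVP, 27.0 kcal/mol at B3LYP/6-31G(d), 32.4 kcal/mol at PBE0-D3(BJ)/def2-SVP, 33.6 kcal/mol at ωB97X-D/def2-TZVP and 34.0 kcal/mol at ωB97M-V/def2-TZVP. Taking the shifts one at a time, in electronic energy in the gas phase, the change from B3LYP-D3(BJ)/def2-SVP to B3LYP/6-31G(d)//B3LYP-D3(BJ)/def2-SVP moves the barrier, counted from the reactant at its lowest located minimum, by 0.7 kcal/mol, which counts as about the same. Then, in electronic energy in the gas phase, the change from B3LYP-D3(BJ)/def2-SVP to PBE0-D3(BJ)/def2-SVP//B3LYP-D3(BJ)/def2-SVP raises the barrier, counted from the reactant at its lowest located minimum, by 6.0 kcal/mol. Finally, in electronic energy in the gas phase, the change from B3LYP-D3(BJ)/def2-SVP to ωB97X-D/def2-TZVP//B3LYP-D3(BJ)/def2-SVP raises the barrier, counted from the reactant at its lowest located minimum, by 7.2 kcal/mol.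

What remains is where the step leads. The path shows a -6.5 kcal/mol reaction energy in electronic energy between the minima at the two ends of the path at ωB97M-V/def2-TZVP//B3LYP-D3(BJ)/def2-SVP in the gas phase. The optimisation level reports a -12.4 kcal/mol reaction energy in electronic energy between the minima at the two ends of the path at B3LYP-D3(BJ)/def2-SVP in the gas phase. The separate molecules give a -1.7 kcal/mol reaction energy in electronic energy between the separate, relaxed molecules of the two sides at ωB97M-V/def2-TZVP//B3LYP-D3(BJ)/def2-SVP in the gas phase. The blind forecast of -16.0 kcal/mol for the reaction energy in electronic energy between the separate, relaxed molecules of the two sides at ωB97M-V/def2-TZVP//B3LYP-D3(BJ)/def2-SVP in the gas phase came out 14.3 kcal/mol too low.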